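`CO[c:8]1[cH:9][cH:6]o[cH:2]1.CO/[CH:7]=[CH:4]/C#N`

Two bonds have to be made: C6-C4 forms and C2-C7 forms. No bond is broken outright. The partners are `CO[c:8]1[cH:9][cH:6]o[cH:2]1`, a five-membered ring with one oxygen atom and a methoxy group on C8, and `CO/[CH:7]=[CH:4]/C#N`, an alkene that carries a methoxy group on C7 and a cyano group on C4.

What happens to the bonds in between? C6 and C2 are the two ring carbons next to the ring oxygen. In the drawn product `CO[C:8]1=[CH:9][C@H:6]2O[C@@H:2]1[C@H:7](OC)[C@H:4]2C#N`, C6-C9 drops to a single bond, C8-C2 drops to a single bond, and C4-C7 drops to a single bond. C9-C8 rises to a double bond. The ring oxygen ends up as a bridge between C6 and C2.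

What shape does the saddle point have? The reacting atoms C6, C9, C8, C2, C7 and C4 form a ring of six atoms there, and the approach is endo. The saddle point and the minima on both sides were optimised at B3LYP-D3(BJ)/def2-SVP; every other level named below is a single point on those geometries.

How high is the saddle point at the level of the geometries? A convention comes ahead of any energy: barriers are counted from the separated molecules; unless something else is named they are given in electronic energy, in the gas phase, at B3LYP-D3(BJ)/def2-SVP. The approach of the two molecules costs a 17.7 kcal/mol barrier in electronic energy above the separated molecules at B3LYP-D3(BJ)/def2-SVP in the gas phase. The bicyclic product is reached with a reaction energy in electronic energy between the separate, relaxed molecules of the two sides at B3LYP-D3(BJ)/def2-SVP in the gas phase that comes to -8.0 kcal/mol.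

What does the level with the name beginning in M say? Its single points yield an 18.6 kcal/mol barrier in electronic energy above the separated molecules at M06-2X/6-31G(d)//B3LYP-D3(BJ)/def2-SVP in the gas phase. Against the starting level, in electronic energy in the gas phase, the change from B3LYP-D3(BJ)/def2-SVP to M06-2X/6-31G(d)//B3LYP-D3(BJ)/def2-SVP moves the barrier, counted from the separated molecules, by 0.9 kcal/mol, which counts as about the same. For the whole step this level has a reaction energy in electronic energy between the separate, relaxed molecules of the two sides at M06-2X/6-31G(d)//B3LYP-D3(BJ)/def2-SVP in the gas phase that comes to -15.3 kcal/mol.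

What about the two levels that share one name and differ in basis set? With the split-valence set the result is a 14.3 kcal/mol barrier in electronic energy above the separated molecules at PBE0-D3(BJ)/def2-SVP//B3LYP-D3(BJ)/def2-SVP in the gas phase, and in electronic energy in the gas phase, the change from B3LYP-D3(BJ)/def2-SVP to PBE0-D3(BJ)/def2-SVP//B3LYP-D3(BJ)/def2-SVP lowers the barrier, counted from the separated molecules, by 3.4 kcal/mol. The step itself comes with a reaction energy in electronic energy between the separate, relaxed molecules of the two sides at PBE0-D3(BJ)/def2-SVP//B3LYP-D3(BJ)/def2-SVP in the gas phase that comes to -16.7 kcal/mol.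

And with the triple-zeta set? Here the saddle point stands as a 17.5 kcal/mol barrier in electronic energy above the separated molecules at PBE0-D3(BJ)/def2-TZVP//B3LYP-D3(BJ)/def2-SVP in the gas phase. Set beside the level of the geometries, in electronic energy in the gas phase, the change from B3LYP-D3(BJ)/def2-SVP to PBE0-D3(BJ)/def2-TZVP//B3LYP-D3(BJ)/def2-SVP moves the barrier, counted from the separated molecules, by 0.2 kcal/mol, which counts as about the same. The product side has a reaction energy in electronic energy between the separate, relaxed molecules of the two sides at PBE0-D3(BJ)/def2-TZVP//B3LYP-D3(BJ)/def2-SVP in the gas phase that comes to -14.5 kcal/mol.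

Two range-separated levels remain; what do they do to the number? For the one with the split-valence set, in electronic energy in the gas phase, the change from B3LYP-D3(BJ)/def2-SVP to ωB97X-D/def2-SVP//B3LYP-D3(BJ)/def2-SVP raises the barrier, counted from the separated molecules, by 2.2 kcal/mol. Its value for the step is a reaction energy in electronic energy between the separate, relaxed molecules of the two sides at ωB97X-D/def2-SVP//B3LYP-D3(BJ)/def2-SVP in the gas phase that comes to -14.2 kcal/mol.

For the other, with the triple-zeta set, in electronic energy in the gas phase, the change from B3LYP-D3(BJ)/def2-SVP to ωB97M-V/def2-TZVP//B3LYP-D3(BJ)/def2-SVP raises the barrier, counted from the separated molecules, by 4.0 kcal/mol. The product is then found with a reaction energy in electronic energy between the separate, relaxed molecules of the two sides at ωB97M-V/def2-TZVP//B3LYP-D3(BJ)/def2-SVP in the gas phase that comes to -14.6 kcal/mol.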